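`CC[N:5]=[N+:4]=[N-:1].CC/[CH:6]=[CH:9]/C=O`

Read from the drawing, an ethyl group stands on N5 of the azide, and the alkene carries an ethyl group on C6 and an aldehyde group on C9: `CC[N:5]=[N+:4]=[N-:1].CC/[CH:6]=[CH:9]/C=O>>CC[N:5]1[N:4]=[N:1][C@@H:6](CC)[C@@H:9]1C=O`. The step drawn here, read from left to right, is a 1,3-dipolar cycloaddition of an azide to an alkene. The left side holds two molecules. One is ethyl azide, a chain of three nitrogens: N5 carries no formal charge, the central N4 carries a formal positive charge, and N1, at the free end of the chain, carries a formal negative charge. The other is an unsaturated aldehyde of five carbons, in which C6 and C9 are the two alkene carbons, each with one hydrogen, and their two substituents stand trans across the double bond. The right side holds one molecule, a triazoline: a five-membered ring of N5, N4, N1, C6 and C9, with no formal charge on any atom. Two bonds form: N5-C9 joins the nitrogen bearing the ethyl group to the carbon bearing the aldehyde group, and N1-C6 joins the free end of the chain to the carbon bearing the ethyl group. C9-C6 drops to a single bond, and N5-N4 drops to a single bond. In the product, C6 and C9 are stereocentres, each drawn with a defined configuration. The energies are electronic, in the gas phase; the geometries come from B3LYP-D3(BJ)/def2-SVP and stay the same at both levels; each reaction energy is taken between the separate, relaxed molecules of the two sides. This step's reaction energy is -24.6 kcal/mol at B3LYP-D3(BJ)/def2-SVP and -17.6 kcal/mol at B3LYP-D3(BJ)/def2-TZVP; that is a shift of +7.0 kcal/mol. Within the class, over 636 counted steps, the shift has its median at +6.8 kcal/mol; +6.1 kcal/mol to +8.1 kcal/mol holds eight of ten; among those counted, this step lies inside that span. On a further step of the class, the estimate of the reaction energy at B3LYP-D3(BJ)/def2-TZVP is the value at B3LYP-D3(BJ)/def2-SVP plus 6.8 kcal/mol, usually to within 1.3 kcal/mol, that span's farthest reach from its median; the margin tells how well the one level can stand in for the other in this class, not how accurate either is. For this step the rule yields -24.6 kcal/mol plus 6.8 kcal/mol, that is -17.8 kcal/mol; the calculation at B3LYP-D3(BJ)/def2-TZVP has -17.6 kcal/mol, 0.2 kcal/mol away, inside the margin.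

How often such an estimate holds was counted on some computed cases of the class; for further cases it may hold less often.

With the geometries unchanged, a better level, ωB97M-V/def2-TZVP, gives this step a reaction energy of -28.3 kcal/mol.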